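`CC(=O)OC[C:2]1=[CH:4][CH:9]=[CH:3][C:5](C)(C)[S:8]1`

In the reactant, S8 stands in the ring between two carbons. C5, the saturated ring carbon, carries two methyl groups, and C2 carries an acetoxymethyl group whose methylene joins the ester oxygen to the ring. The ring atoms C4, C9 and C3 each bear one hydrogen, and the ring holds two double bonds, C4-C2 and C3-C9, linked through C9-C4. The whole step, with its labels, is `CC(=O)OC[C:2]1=[CH:4][CH:9]=[CH:3][C:5](C)(C)[S:8]1>>CC(=O)OC[C:2](/[CH:4]=[CH:9]\[CH:3]=[C:5](C)C)=[S:8]`. The step drawn here, read from left to right, is a six-electron ring opening of a 2H-thiopyran, in which the bond from sulfur to the saturated ring carbon breaks, to an open-chain thiocarbonyl compound with a cis middle double bond. S8-C5 is the one bond that breaks. In the drawn product, S8-C2, C5-C3 and C9-C4 are double bonds, while C3-C9 and C4-C2 are single bonds.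

From these structures one would expect the bond breaking and the shift of the double bonds to occur together, so the path should run in one stage. The forecaster reasoned that six electrons would be redistributed in a cyclic array, with no intermediate on the way. The forecaster expected the open thiocarbonyl compound to lie above the closed ring. A transition state on such a path should resemble the product. S8-C5 should then be largely broken at that point, and the transition state should be late. The forecaster reasoned that the two methyl groups on C5 should ease the stretching of S8-C5. It reasoned that the weak carbon-sulfur double bond should work against the opening. The barrier would come from the balance of these two effects.

Along the path, what follows is electronic energy at B3LYP-D3(BJ)/def2-SVP in the gas phase, with each barrier counted from the minimum at the reactant end of the path, wherever nothing else is named. Bond orders are Wiberg bond orders in the IAO basis. How far along the path does S8-C5 change? S8-C5 has made half of its change by 54% of the stretch of the path in which the bonds change. Where does the transition state lie? The transition state lies at 70% of that stretch. Looking at S8-C5 once more, 70% into the stretch of the path in which the bonds change, the electronic energy at B3LYP-D3(BJ)/def2-SVP in the gas phase stands at 23.0 kcal/mol above the minimum at the reactant end of the path; S8-C5 is 2.63 Å long (bond order 0.29).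

How high is the barrier? The calculation puts it at a 31.5 kcal/mol barrier at ωB97M-V/def2-TZVP//B3LYP-D3(BJ)/def2-SVP in the gas phase, in electronic energy, above the minimum at the reactant end of the path. The path's own profile carries a 23.0 kcal/mol barrier at B3LYP-D3(BJ)/def2-SVP in the gas phase, in electronic energy, above the minimum at the reactant end of the path. The blind forecast of 31.0 kcal/mol for the barrier in electronic energy above the minimum at the reactant end of the path at B3LYP-D3(BJ)/def2-SVP in the gas phase turned out 8.0 kcal/mol too high. Turning to where the saddle point falls, the blind forecast that the transition state would be late holds: judged by how far the bond change has come at the transition state, 73% (under 40% early, over 60% late), the transition state is late; the per cent of the stretch says where it lies on the way, which is another measure.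

Then, for S8-C5, 97% into the stretch of the path in which the bonds change, the electronic energy at B3LYP-D3(BJ)/def2-SVP in the gas phase stands at 21.4 kcal/mol above the minimum at the reactant end of the path; S8-C5 is 2.88 Å long (bond order 0.10). The point at 97% of that stretch is not the path's end: its energy stands 6.5 kcal/mol above the minimum at the product end of the path. The step has a 14.9 kcal/mol reaction energy at B3LYP-D3(BJ)/def2-SVP in the gas phase, in electronic energy, between the minima at the two ends of the path. The blind forecast that the path would run in one stage holds: the path runs in one stage.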